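`COC[C@:11]12[CH:5]=[CH:6][C@H:1]([CH2:4][CH2:8]1)[C:3](C#N)=[C:2]2C#N`

Take the bonds C11-C8 and C1-C4, the two you have to break in this step: `COC[C@:11]12[CH:5]=[CH:6][C@H:1]([CH2:4][CH2:8]1)[C:3](C#N)=[C:2]2C#N>>COC[c:11]1[cH:5][cH:6][cH:1][c:3](C#N)[c:2]1C#N.[CH2:4]=[CH2:8]`. The step drawn here, read from left to right, is a retro-Diels-Alder loss of an alkene from a bicyclooctadiene to an arene. What do you have on the left? You have one molecule, `COC[C@:11]12[CH:5]=[CH:6][C@H:1]([CH2:4][CH2:8]1)[C:3](C#N)=[C:2]2C#N`, with two bridgehead carbons, C11 and C1, linked by three bridges: the saturated C4-C8 pair, the C5-C6 double bond and the C3-C2 double bond. Read the labels with care: C5 and C2 are the bridge atoms attached to C11, while C6 and C3 are attached to C1. What sits on the reacting atoms? C11 carries a methoxymethyl group, C1 carries a hydrogen, and C2 and C3 carry one cyano group each. What do you have on the right? You have two molecules. One is ethene, `[CH2:4]=[CH2:8]`, made of C4 and C8. The other is `COC[c:11]1[cH:5][cH:6][cH:1][c:3](C#N)[c:2]1C#N`, a benzene ring whose six atoms run C11, C5, C6, C1, C3, C2. Now compare the two sides bond by bond. At each bridgehead, the bond to the saturated bridge is gone: C11-C8 breaks and C1-C4 breaks. Which bonds are new? You will find no pair of atoms joined on the right that was apart on the left. C4-C8 rises to a double bond. C11-C5, C11-C2, C6-C1 and C1-C3, all single on the left, gain double-bond character in the ring. C5-C6 and C3-C2, drawn double on the left, are ring bonds of the arene on the right. A single level serves throughout, B3LYP-D3(BJ)/def2-SVP in the gas phase, for geometries and harmonic frequencies too; each reaction energy is the difference between the separate, relaxed molecules of the two sides: what the product side has, less what the reactant side has; throughout this class one molecule becomes two; free energies are for ideal gases at 298.15 K, each species at 1 atm. In electronic energy the reaction energy is 2.7 kcal/mol, in free energy -14.5 kcal/mol: this step's correction comes to -17.2 kcal/mol. -14.1 kcal/mol is the entropy term by itself: splitting one molecule into two trades vibration for translation and rotation; beside the entropy term stands -3.1 kcal/mol of zero-point energy and thermal enthalpy. Over all 8,144 computed steps in which one molecule becomes two, whatever their class, none larger than 24 non-hydrogen atoms, -15.1 kcal/mol is the median correction, and from -17.1 kcal/mol to -13.3 kcal/mol lie four in five; without a class to go by, the estimate is the electronic reaction energy less 15.1 kcal/mol, give or take 2.0 kcal/mol. That margin comes from the steps counted, most of which lose a small molecule, and does not hold for every class: many steps that split a molecule take off about 18 kcal/mol. In this one class 149 steps are counted: median correction -16.5 kcal/mol, four fifths of them between -17.0 kcal/mol and -15.8 kcal/mol; this step's own correction lies under that range. With the class known, take 16.5 kcal/mol off a further step's electronic reaction energy to get the one in free energy, with a margin of 0.7 kcal/mol, that range's farthest reach from its median; the margins told here describe the correction's spread, not the reaction energy's accuracy. On this step the coarser rule gives -12.4 kcal/mol against -14.5 kcal/mol computed: 2.1 kcal/mol apart, outside the coarser rule's margin of 2.0 kcal/mol. With the class's median instead, 2.7 kcal/mol less 16.5 kcal/mol makes -13.8 kcal/mol, 0.7 kcal/mol away from the computed -14.5 kcal/mol, inside the class's margin of 0.7 kcal/mol; of the two the class's rule lands nearer; a step beyond the end of the class's range that lies nearer the median can still lie inside the class's margin, which is that range's longer side.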